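The forecaster pictured the two adjacent carbonyls of this ring as a destabilizing feature. I start from the same spot, and I write the step down before anything else: `CC(=O)c1ccc([C:10]2=[C:2](C)[C:8](=[O:3])[C:7](=[O:4])[O:5]2)cc1>>CC(=O)c1ccc([C:10]([C:2](C)=[C:8]=[O:3])=[O:5])cc1.[C-:7]#[O+:4]`.

The step drawn here, read from left to right, is a loss of carbon monoxide from a furan-2,3-dione to an alpha-oxoketene.

I walk around the reactant. Its central ring has five atoms. Starting from the ring oxygen, I meet O5, then C7, C8, C2 and C10, and C10 closes back onto O5. C7 carries O4 and C8 carries O3, and these are the two carbonyls. C2 carries a methyl group. C10 carries the aryl ring, and that ring has an acetyl group on it. C10 and C2 share the ring's double bond.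

Now the bonds, one at a time. O5-C7 breaks. C7-C8 breaks. That frees C7, and C7 leaves with O4 as carbon monoxide. C7-O4 rises to a triple bond. I commit to that much from the drawing alone. The atoms left behind must rearrange. O5-C10 rises to a double bond. C2-C10 drops to a single bond. C8-C2 rises to a double bond, and that gives the ketene end of the product.

So much for the drawing. Now I retrace the forecaster's line. The forecaster reasoned that the carbonyls at C7 and C8 would push the ring toward fragmentation. It expected the aryl group on C10 and the methyl group on C2 to stabilize the product-like electron distribution. It expected the remote acetyl group to change little. The forecaster guessed a figure for the barrier from these arguments.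

Then the geometry. The forecaster judged that C7-C8 would be the weaker of the two bonds. It reasoned that cleaving this bond would create the ketene directly. The forecaster expected C7-C8 to be further along and O5-C7 to lag slightly. It assumed that the ketene and the carbon monoxide would not yet be fully formed at the transition state. The forecaster concluded that the transition state would be central.

Those are the commitments. I check them one at a time, and I begin with the energy. Energies are given in free energy (low modes after Grimme, 1 M) at ωB97X-D/def2-TZVP//B3LYP-D3(BJ)/def2-SVP in the gas phase, unless something else is named, and a barrier is counted from the reactant at its lowest located minimum.

For this step the calculation gives a 31.8 kcal/mol barrier in free energy (low modes after Grimme, 1 M) above the reactant at its lowest located minimum at ωB97X-D/def2-TZVP//B3LYP-D3(BJ)/def2-SVP in the gas phase. The blind forecast of 32.0 kcal/mol for the barrier in free energy (low modes after Grimme, 1 M) above the reactant at its lowest located minimum at ωB97X-D/def2-TZVP//B3LYP-D3(BJ)/def2-SVP in the gas phase came out 0.2 kcal/mol too high, which counts as a hit.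

The step as a whole carries a 4.9 kcal/mol reaction energy in free energy (low modes after Grimme, 1 M) between the separate, relaxed molecules of the two sides at ωB97X-D/def2-TZVP//B3LYP-D3(BJ)/def2-SVP in the gas phase.

Next I go to the ring itself, and I take the oxygen side of C7. The path starts with O5-C7 measuring 1.38 Å at the reactant end of the path and arrives at O5-C7 measuring 2.13 Å at the transition state. The forecast of 1.95 Å for O5-C7 came out 0.18 Å too short.

I move to the carbon side of C7. The optimised structures have C7-C8 measuring 1.55 Å at the reactant end of the path and C7-C8 measuring 2.15 Å at the transition state. The forecast of 2.05 Å for C7-C8 came out 0.10 Å too short, which counts as a hit.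

Distances are settled, so I turn to the electrons. Charges are IAO charges and bond orders are Wiberg bond orders in the IAO basis, at B3LYP-D3(BJ)/def2-SVP.

I begin with the two breaking bonds, which show an O5-C7 bond order of 0.21 at the transition state and a C7-C8 bond order of 0.30. The departing unit and the ketene end have a C7-O4 bond order of 2.41 and a C8-O3 bond order of 1.97. Along the remaining chain I find an O5-C10 bond order of 1.60, a C8-C2 bond order of 1.44 and a C2-C10 bond order of 1.17.

What about the charges on the atoms of the breaking bond? On the ring oxygen I find a charge of -0.32 e on O5 at the reactant end of the path, then a charge of -0.42 e on O5 at the transition state. On the departing carbon I find a charge of 0.47 e on C7 at the reactant end of the path, then a charge of 0.25 e on C7 at the transition state.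

Now the course of the path. The path has a single stage. Along the path O5-C7 changes before C7-C8.

How far have the bonds come? O5-C7 has made 80% of its change in bond order at the transition state, and C7-C8 has made 66% of its change in bond order. The forecast that C7-C8 would be further along than O5-C7 does not hold. The two breaking bonds have made 73% of their change in bond order on average.

On the look of the saddle point, the blind forecast that the transition state would be central does not hold: this is a late transition state.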